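Which bonds change in the step `C[B-:1](C)([CH2:5][CH:7]=[CH2:9])[N+:3](C)=[CH2:8]>>C[B:1](C)[N:3](C)[CH2:8][CH2:9][CH:7]=[CH2:5]`, and what is its barrier? In the reactant, B1 carries a formal negative charge and bears two methyl groups. N3, bonded to B1, carries a formal positive charge, bears one methyl group and is double-bonded to C8, an unsubstituted methylene carbon. The allyl group on B1 is attached through its methylene carbon C5, and its methine carbon C7 is double-bonded to the methylene end C9. The step drawn here, read from left to right, is a transfer of the allyl group from boron to the imine carbon within the adduct of an allylborane with an imine, over a ring of six, giving an aminoborane. C9-C8 forms and C5-B1 breaks. C7-C5 rises to a double bond, C9-C7 drops to a single bond, and N3-C8 drops to a single bond. The product `[CH2:5]=[CH:7][CH2:9][CH2:8][N:3](C)[B:1](C)C` carries no formal charges: B1 is three-coordinate, and N3 bears the chain C8, C9, C7, C5, which ends in the methylene carbon C5. At the saddle point, the ring of the reacting atoms is a chair. Barriers are told in electronic energy, at B3LYP-D3(BJ)/def2-SVP; every barrier is taken from the reactant at its lowest located minimum; every structure stays as optimised in the gas phase; a solvent model changes the energy alone. From the gas phase to a conductor-like polarizable continuum model of toluene this step's barrier goes from 3.8 kcal/mol to 4.7 kcal/mol; the shift with the change of medium is +0.9 kcal/mol. Looking at all 81 counted steps of this class, eight of ten shifts lie from +0.5 kcal/mol to +1.8 kcal/mol, around a median of +1.2 kcal/mol; this step, itself counted, lies within that span. If a further step of this class is in question, the barrier in the conductor-like model of toluene is estimated as the one in the gas phase plus 1.2 kcal/mol; the margin that goes with the estimate is 0.7 kcal/mol (so far does the span reach from its median); that margin is on the change of medium alone; the margin of this class is larger than half of its median shift (0.7 kcal/mol against 1.2 kcal/mol): in eight of ten counted steps the barrier shifts the same way, by +0.5 kcal/mol at one end and +1.8 kcal/mol at the other. On the present step 3.8 kcal/mol plus 1.2 kcal/mol comes out at 5.0 kcal/mol; computed in the conductor-like model of toluene, the barrier is 4.7 kcal/mol, a distance of 0.3 kcal/mol, inside the margin; the barrier in the gas phase, left as it is, lies 0.9 kcal/mol from the value computed in the conductor-like model of toluene.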